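The forecaster saw the structures, the bonds that change, the level, the medium and the question asked, and it saw no number of the calculation. The structures are these: `C(C)(C)[CH2:3][C:1]([O:7][C:4](C)=[O:9])(CC(C)C)[C@H]1[C@@H]2CCCC[C@@]34OC(C)(O[C@H]4C(/C(=C\C=C/1)CO)=C32)C>>[OH:9][C:4](C)=[O:7].[C@H]12CCCC[C@@]34[C@@H](OC(C)(O3)C)C(=C24)/C(CO)=C\C=C/[C@H]1/[C:1](=[CH:3]\C(C)C)CC(C)C`. The reaction is a loss of acetic acid from an acetate.

On the left, C1 carries O7, a ring carbon and two isobutyl arms, and it has no hydrogen. O7 is joined to the acetyl carbon C4, which also bears a methyl group and the carbonyl oxygen O9. H3 sits on C3, the methylene carbon of one arm. Going from left to right, the O7-C1 bond breaks, the C3-H3 bond breaks and the O9-H3 bond forms. C1-C3 turns into a double bond, C4-O7 rises to a double bond, and C4-O9 becomes single.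

The forecaster pictured a single polar step in which O9 would reach over for H3 and O7 would leave C1. It expected no outside base to take part. It reasoned that a fully substituted C1 would carry positive charge well. The forecaster expected strong ionic character at the saddle point, with the O7-C1 bond heavily stretched. It reasoned that O9 would be a strong base in that charge-separated state. So O9-H3 should sit near the middle of the hydrogen transfer, leaning towards the oxygen.

The forecaster reasoned from simple tertiary acetates as a yardstick for the barrier. It expected this barrier to sit somewhat below theirs, since flattening C1 towards the alkene should ease the pressure around that carbon. It thought the isopropyl group at C3 would make the syn arrangement a little harder to reach and would help the growing double bond.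

A neural network potential named OrbMol v2 produced energies and structures. The potential approximates ωB97M-V in def2-TZVPD. Each electronic energy holds a correction from a small network taught on like steps at the potential's target DFT level. Energies are gas-phase electronic energy, measured from the starting minimum.

How high is this step? The computation yields a 34.5 kcal/mol barrier for it. The blind guess of 38.0 kcal/mol for the barrier was 3.5 kcal/mol too high. Over the whole step there is a reaction energy that comes to -6.0 kcal/mol from the first minimum to the last, where the products stay together as one complex. A single initial conformer stands behind the barrier.

Now the geometry, beginning with the carbon-oxygen bond at C1. Here the optimised structures have an O7-C1 separation of 1.47 Å at the reactant end and O7-C1 measuring 2.21 Å in the transition state. The forecast of 2.32 Å for O7-C1 proved 0.11 Å too long.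

Wiberg bond orders were computed with GFN2-xTB. Around the acetate and the new alkene, the computation gives O7-C1 with a bond order of 0.20 in the transition state, beside C4-O7 with a bond order of 1.50 and C1-C3 with a bond order of 1.32. Around the moving hydrogen it has C3-H3 with a bond order of 0.56 and O9-H3 with a bond order of 0.24, beside C4-O9 with a bond order of 1.42.

Last come the lengths around H3. On the carbon side the computed values are C3-H3 measuring 1.09 Å at the reactant end of the path and C3-H3 measuring 1.23 Å in the transition structure. On the oxygen side, the acid among the products has O9-H3 of length 0.98 Å at the path's end, and the saddle point has an O9-H3 length of 1.47 Å at the transition state. The forecast of 1.27 Å for O9-H3 ended up 0.20 Å too short. Zero-point energy is missing from the electronic energies, while a hydrogen moves in this step.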